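Both reactions start from the same molecule, `CC[C:2]#[N+:3][N-:4]C`, in which C2 carries an ethyl group and N4 carries a methyl group. The trimethylsilyl member takes `C#C[Si](C)(C)C` as its partner and runs as `CC[C:2]#[N+:3][N-:4]C.C[Si](C)(C)[C:6]#[CH:7]>>CC[c:2]1[n:3][n:4](C)[c:6]([Si](C)(C)C)[cH:7]1`. The dimethoxyboryl member takes `C#CB(OC)OC` and runs as `CC[C:2]#[N+:3][N-:4]C.COB(OC)[C:6]#[CH:7]>>CC[c:2]1[n:3][n:4](C)[c:6](B(OC)OC)[cH:7]1`. As drawn, C2 and N3 are joined by a triple bond, and so are C6 and C7. In each reaction C2-C7 forms and N4-C6 forms, and N3 stands between C2 and N4 in the new ring. The one group that varies stands on C6, an atom that gains a bond: silicon is attached to C6 in one member and boron in the other. Its neighbour C7, the other alkyne carbon, carries a hydrogen. The methyl-bearing N4 is the atom that bonds to the carbon with the varied group.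

The forecaster reasoned that the barrier would depend mainly on how low the empty orbital of the alkyne lay. It pictured C2 as the more nucleophilic end of the dipole. It reasoned that the empty p orbital on boron would pull the orbital of the alkyne down and make C7 the electrophilic site. The forecaster expected the two methoxy groups to soften this effect without cancelling it. The forecaster judged the trimethylsilyl group to be weakly activating at best. It thought that this group offered no low-lying empty orbital. It expected the three methyl groups to stand in the way of N4 as it approached C6. The forecaster concluded that the dimethoxyboryl member would have the lower barrier, and it guessed the size of the gap.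

Unless something else is named, an energy here is an electronic energy at ωB97M-V/def2-TZVP on geometries from B3LYP-D3(BJ)/def2-SVP in the gas phase and a barrier is counted from the separated molecules. The blind forecast that the dimethoxyboryl member would have the lower barrier holds: the barrier in electronic energy above the separated molecules at ωB97M-V/def2-TZVP//B3LYP-D3(BJ)/def2-SVP in the gas phase for the dimethoxyboryl member, 0.7 kcal/mol, is lower than that for the trimethylsilyl member, 5.6 kcal/mol. On the size of the difference, the blind forecast of 3.0 kcal/mol for the gap by which the dimethoxyboryl member would lie below the other, both barriers taken in electronic energy above the separated molecules at ωB97M-V/def2-TZVP//B3LYP-D3(BJ)/def2-SVP in the gas phase, came out 1.9 kcal/mol too small, which counts as a hit. From one member to the other, the barrier in electronic energy above the separated molecules at ωB97M-V/def2-TZVP//B3LYP-D3(BJ)/def2-SVP in the gas phase of the dimethoxyboryl member lies 4.9 kcal/mol below that of the trimethylsilyl member.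

The varied group stands on C6, and the bond to ask about is N4-C6. The next one is C2-C7, the bond at its neighbour. Bond orders are Wiberg bond orders in the IAO basis, at B3LYP-D3(BJ)/def2-SVP. The two members are about the same in the mean share of their change in bond order that the two forming bonds have made, the share of its change in bond order that C2-C7 has made and the share of its change in bond order that N4-C6 has made, all at the transition state. Along the path, the transition state is early in both members. On the evenness of the two forming bonds, the synchronicity at the transition state of the dimethoxyboryl member, 0.68, is smaller than that at the transition state of the trimethylsilyl member, 0.76. Where the step ends, the reaction energy in electronic energy between the separate, relaxed molecules of the two sides at ωB97M-V/def2-TZVP//B3LYP-D3(BJ)/def2-SVP in the gas phase for the trimethylsilyl member, -106.7 kcal/mol, is higher than that for the dimethoxyboryl member, -109.6 kcal/mol. For the level that supplied the geometries, the barrier in electronic energy above the separated molecules at B3LYP-D3(BJ)/def2-SVP in the gas phase for the dimethoxyboryl member, -3.5 kcal/mol, is lower than that for the trimethylsilyl member, 0.8 kcal/mol.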